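You are looking at one molecule, and the groups on and next to its reacting atoms are the place to start: `C/[N:8]=[C:1](\O)C[CH2:7][C:9]#N>>C[N:8]([C:9]#N)[C:1]1(O)C[CH2:7]1`. The bonds that change in this step: a carbon-carbon bond forms, a carbon-nitrogen bond forms, a carbon-carbon bond breaks and a carbon-nitrogen double bond becomes a single bond; the members of its class, steps that start from one molecule, drawn from a public data set and recomputed here, share this pattern. Membership goes by the changing bonds and by which of them share an atom, not by what else the molecule bears; the largest member has 10 non-hydrogen atoms. What do you see on the left? An imidic acid: C1 carries a hydroxyl group and a double bond to N8, and N8 carries a methyl group. Two methylene carbons lead away from C1, and C7 is the one that bears the cyano group, attached through C9. Which atoms react? Four of them: C1, N8, C9 and C7. The C7-C9 bond breaks, and C9 takes N8 as its new partner in the new bond N8-C9. C7 finds its new partner in C1, through the new bond C7-C1, and C1-N8 drops to a single bond. At the saddle point these reacting atoms form a ring of four atoms. What is new on the right? A three-membered ring of C1, C7 and the unlabelled methylene carbon. C1 now bears the hydroxyl group and N8 beside its two ring bonds, and N8 now bears the methyl group, the cyano group and C1. Gas phase, electronic energies, barriers from the minimum at the reactant end of the path; the geometries come from B3LYP-D3(BJ)/def2-SVP. This step's barrier reads 93.1 kcal/mol at M06-2X/def2-TZVP and 93.4 kcal/mol at ωB97M-V/def2-TZVP, a move by +0.3 kcal/mol. For that change the class's median is +0.7 kcal/mol over 101 steps computed alike; eight of ten lie between -1.2 kcal/mol and +2.2 kcal/mol; this step lies inside that span. The class's median move, +0.7 kcal/mol, is smaller than the allowance, so it is the allowance that counts; the barrier at ωB97M-V/def2-TZVP of a next step computed alike is estimated by its barrier at M06-2X/def2-TZVP with the class's median added, give or take 1.9 kcal/mol: of the steps counted, eight of ten or more bear that out. Taken as it is, this step's barrier at M06-2X/def2-TZVP misses the one at ωB97M-V/def2-TZVP by 0.3 kcal/mol; with the median added it reads 93.8 kcal/mol and misses by 0.4 kcal/mol: within the allowance; for this one step adding the median widens the miss. This step belongs to the 101 steps counted.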